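`O=[C:5]=[CH2:4].CC(C)(C)[CH:1]=[C:3]=O`

The job is to make C4-C3 and C5-C1 and to trade two double bonds, C4-C5 and C1-C3, for single ones, starting from this drawing: `O=[C:5]=[CH2:4].CC(C)(C)[CH:1]=[C:3]=O>>CC(C)(C)[C@H:1]1[C:5](=O)[CH2:4][C:3]1=O`. As drawn, from left to right, this step is a [2+2] cycloaddition of two ketenes to a cyclobutane-1,3-dione.

The left-hand molecule is the parent ketene, `[CH2:4]=[C:5]=O`. Its central carbon is C5, doubly bonded to an oxygen on one side and to C4 on the other, and C4 is a methylene end carrying two hydrogens. The right-hand molecule, `CC(C)(C)[CH:1]=[C:3]=O`, is also a ketene. Its central carbon is C3, again doubly bonded to an oxygen and to an outer carbon, here C1. That outer carbon carries one hydrogen and a tert-butyl group, and the tert-butyl group takes no part in the bond changes. Each molecule therefore brings one central carbon with an oxygen on it and one outer carbon to the meeting.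

The pairing in the drawing is crosswise. The methylene carbon C4 of one molecule forms a new bond to the central carbon C3 of the other, and the substituted carbon C1 forms a new bond to the central carbon C5. In the same step C4-C5 drops to a single bond, and so does C1-C3. No bond breaks outright, no atom leaves, and no formal charge appears anywhere in the drawing. The carbon-oxygen double bonds stay in place on C5 and on C3.

What is new in `CC(C)(C)[C@H:1]1[C:5](=O)[CH2:4][C:3]1=O` is a four-membered ring of carbon atoms, closed by the two new bonds. Its two ketone carbons, C3 and C5, stand on opposite corners. C4 is now a ring methylene between them. C1 holds its hydrogen and its tert-butyl group on the remaining corner, and the drawing gives it a stereo mark only because of the atom labels; it is not a stereocentre.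

In this class two molecules meet at the saddle point; level, geometries and harmonic frequencies: B3LYP-D3(BJ)/def2-SVP; ideal gases, 298.15 K, 1 atm each; barriers count from the separated molecules. The Gibbs free energy of activation is the electronic barrier plus the changes in zero-point energy and thermal enthalpy, plus the entropy term, which is minus the temperature times the change in entropy. In electronic energy 16.1 kcal/mol, in free energy 29.6 kcal/mol: this reaction's correction comes to +13.5 kcal/mol. Two molecules become one unit at the saddle point, so free motion turns into vibration: the entropy term alone comes to +12.4 kcal/mol. Four in five of 99 counted reactions of the class show a correction from +12.9 kcal/mol to +14.7 kcal/mol, median +13.8 kcal/mol; here it lies inside that range. What to try on a further reaction of the class: add 13.8 kcal/mol, allow a margin of 0.9 kcal/mol; at least four cases in five stayed inside that. 16.1 kcal/mol plus 13.8 kcal/mol makes 29.9 kcal/mol; computed: 29.6 kcal/mol; the gap, 0.3 kcal/mol, lies inside the margin.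

How often such an estimate holds was counted on some computed cases of the class; for further cases it may hold less often.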